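The question is what barrier `Br[C:1]#[N+:9][O-:2]` meets in each of its two orientations towards `CS(=O)(=O)[C:3](C)=[CH2:5]`, and how the two transition states differ.

On one side, C1 carries a bromine atom and is triple-bonded to N9, which bears a positive formal charge; N9 is joined to O2, which bears a negative one. On the other side, C3 carries a methyl group and a methylsulfonyl group and is double-bonded to C5, a bare methylene end. C1 and O2 are thus the two atoms that can bond, and C3 and C5 are the two carbons that can receive them.

Two pairings are open, and each closes a ring of five atoms from C1, N9, O2, C3 and C5. On the path named substituted carbon at carbon, `Br[C:1]#[N+:9][O-:2].CS(=O)(=O)[C:3](C)=[CH2:5]>>CS(=O)(=O)[C@@:3]1(C)[C:1](Br)=[N:9][O:2][CH2:5]1`, the new bonds are C1-C3 and O2-C5. On the path named substituted carbon at oxygen, `Br[C:1]#[N+:9][O-:2].CS(=O)(=O)[C:3](C)=[CH2:5]>>CS(=O)(=O)[C@@:3]1(C)[O:2][N:9]=[C:1](Br)[CH2:5]1`, the new bonds are C1-C5 and O2-C3. In both products the bromine stays on C1, and C3 keeps its methyl and methylsulfonyl groups. In both, C3-C5 drops to a single bond and C1-N9 drops to a double bond.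

The forecaster reasoned that C5 would carry the larger frontier-orbital coefficient on the alkene. It reasoned that C1 would seek that position, which would leave O2 for C3. The forecaster argued that a bond from C1 to C3 would force the bromine and the sulfonyl group together. It argued that placing O2 over C3 should cost little. The forecaster expected that the substituted carbon at oxygen path would win, and it guessed a figure for the gap between the two barriers.

Here the level is ωB97M-V/def2-TZVP//B3LYP-D3(BJ)/def2-SVP in the gas phase, energies are told in electronic energy and a barrier is measured from the separated molecules, save where something else is named. On the ordering of the two barriers, the blind forecast that the substituted carbon at oxygen path would have the lower barrier holds: the barrier in electronic energy above the separated molecules at ωB97M-V/def2-TZVP//B3LYP-D3(BJ)/def2-SVP in the gas phase on the substituted carbon at carbon path, 9.9 kcal/mol, is higher than that on the substituted carbon at oxygen path, 8.3 kcal/mol. The blind forecast of 3.0 kcal/mol for the gap by which the substituted carbon at oxygen path would lie below the other, both barriers taken in electronic energy above the separated molecules at ωB97M-V/def2-TZVP//B3LYP-D3(BJ)/def2-SVP in the gas phase, came out 1.4 kcal/mol too large, which counts as a hit.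

For the fork as a whole, the substituted carbon at oxygen path is favoured over the substituted carbon at carbon path, of the paths computed, and the barrier in electronic energy above the separated molecules at ωB97M-V/def2-TZVP//B3LYP-D3(BJ)/def2-SVP in the gas phase of the substituted carbon at oxygen path lies 1.6 kcal/mol below that of the substituted carbon at carbon path. Beside these barriers stands a second pair: the barrier in electronic energy above the separated molecules at B3LYP-D3(BJ)/def2-SVP in the gas phase on the substituted carbon at carbon path, 3.6 kcal/mol, and that on the substituted carbon at oxygen path, 2.7 kcal/mol, are about the same. At the product end of the fork, the reaction energy in electronic energy between the separate, relaxed molecules of the two sides at ωB97M-V/def2-TZVP//B3LYP-D3(BJ)/def2-SVP in the gas phase on the substituted carbon at oxygen path, -60.0 kcal/mol, is lower than that on the substituted carbon at carbon path, -56.2 kcal/mol.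

By bond order is meant the Wiberg bond order in the IAO basis, by charge the IAO charge, at B3LYP-D3(BJ)/def2-SVP. How far has each path come at its transition state? The transition state is early in both paths. In the calculation, the two forming bonds have made 27% of their change in bond order on average at the transition state of the substituted carbon at carbon path, and at the transition state of the substituted carbon at carbon path, O2-C5 and C1-C3 are about equally far along. Along the other path, the two forming bonds have made 22% of their change in bond order on average at the transition state of the substituted carbon at oxygen path. Next comes the balance between the two forming bonds: the synchronicity at the transition state of the substituted carbon at carbon path, 0.97, is larger than that at the transition state of the substituted carbon at oxygen path, 0.80.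

Then the charges at the two saddle points. On the substituted carbon at carbon path, the two alkene carbons show a charge of -0.22 e on C3 at the transition state of the substituted carbon at carbon path and a charge of -0.24 e on C5. On the substituted carbon at oxygen path, the same two carbons show a charge of -0.17 e on C3 at the transition state of the substituted carbon at oxygen path and a charge of -0.29 e on C5. The bromine-bearing carbon comes next: the charge on C1 at the transition state of the substituted carbon at carbon path, -0.12 e, and that at the transition state of the substituted carbon at oxygen path, -0.11 e, are about the same. For O2, the charge on O2 at the transition state of the substituted carbon at oxygen path, -0.33 e, is more negative than that at the transition state of the substituted carbon at carbon path, -0.27 e.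

Does the charge on O2 go along with the barrier?

In this pair the lower barrier in electronic energy above the separated molecules at ωB97M-V/def2-TZVP//B3LYP-D3(BJ)/def2-SVP in the gas phase goes with the more negative charge on O2 at the transition state.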